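Notes to self on this one: `C(C[CH:3]=[CH2:6])C/[CH:5]=[CH:7]/[C:8](C1CC1)=[CH2:2]>>C1C[C@H:3]2[CH2:6][CH2:2][C:8](C3CC3)=[CH:7][C@H:5]2C1`. Bonds to make: C5-C3 and C2-C6. Both join carbons that are doubly bonded in the reactant. As drawn, no single bond gets cut; what goes is double-bond character. C3-C6 drops to a single bond, which leaves the terminal alkene gone. C5-C7 drops to a single bond, and so does C8-C2. C7-C8 rises to a double bond.

Reading the chain: three methylene groups link C3 to C5, and C8 carries the cyclopropyl group, which comes through the step untouched. C3, C6, C2, C8, C7 and C5 end up in one ring. The drawn product is a six-membered ring fused to a five-membered ring, with the cyclopropyl group on the ring alkene.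

As drawn, from left to right, this step is an intramolecular Diels-Alder reaction.

At the saddle point the ring fusion is cis.

Now the open questions. How high is the barrier for this saddle point? How far does that number move when the same structures are scored at other levels? And where does the step end up?

For the baseline, here the level is ωB97M-V/def2-TZVP//B3LYP-D3(BJ)/def2-SVP in the gas phase, energies are told in electronic energy and a barrier is measured from the reactant at its lowest located minimum, save where something else is named. The climb to the saddle point comes out as a 27.8 kcal/mol barrier at ωB97M-V/def2-TZVP//B3LYP-D3(BJ)/def2-SVP in the gas phase, in electronic energy, above the reactant at its lowest located minimum.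

Next, keep the structures fixed and swap only the level. One set of structures, the saddle point and the minima on both sides as optimised at B3LYP-D3(BJ)/def2-SVP, gives a barrier in electronic energy above the reactant at its lowest located minimum in the gas phase of 22.1 kcal/mol at B3LYP-D3(BJ)/def2-SVP, 26.3 kcal/mol at M06-2X/6-311+G(d,p), 20.1 kcal/mol at PBE0-D3(BJ)/def2-SVP, 26.2 kcal/mol at ωB97X-D/def2-SVP and 27.8 kcal/mol at ωB97M-V/def2-TZVP.

Now each shift on its own, starting with the first alternative. With B3LYP-D3(BJ)/def2-SVP as the reference, M06-2X/6-311+G(d,p)//B3LYP-D3(BJ)/def2-SVP gives a barrier, counted from the reactant at its lowest located minimum, that is 4.2 kcal/mol higher, in electronic energy in the gas phase. Next in line, with B3LYP-D3(BJ)/def2-SVP as the reference, PBE0-D3(BJ)/def2-SVP//B3LYP-D3(BJ)/def2-SVP gives a barrier, counted from the reactant at its lowest located minimum, that is 2.0 kcal/mol lower, in electronic energy in the gas phase. For the remaining one, with B3LYP-D3(BJ)/def2-SVP as the reference, ωB97X-D/def2-SVP//B3LYP-D3(BJ)/def2-SVP gives a barrier, counted from the reactant at its lowest located minimum, that is 4.1 kcal/mol higher, in electronic energy in the gas phase.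

Where does the step lead? The step shows a reaction energy of -39.3 kcal/mol at B3LYP-D3(BJ)/def2-SVP in the gas phase, in electronic energy, between the minima at the two ends of the path. The path shows a reaction energy of -41.5 kcal/mol at ωB97M-V/def2-TZVP//B3LYP-D3(BJ)/def2-SVP in the gas phase, in electronic energy, between the minima at the two ends of the path.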